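Both reactants, `C[C:9]1=[CH:6][O:7][C@@H:2]1C(C)(C)C` and `C[C:9]1=[CH:6][O:7][C@H:2]1Br`, are four-membered rings with one oxygen and one ring double bond. In each ring O7 is joined to C2 and to C6, C6 carries a double bond to C9, and C9 bears a methyl group and is bonded to C2. The methyl group on C9 is common to the pair. C2 bears a tert-butyl group in one member and a bromine atom in the other.

Which bonds change? O7-C2 breaks. C6-C9 drops to a single bond, while O7-C6 and C9-C2 each rise to a double bond. The products are the open chains `C/[C:9]([CH:6]=[O:7])=[CH:2]\C(C)(C)C` and `C/[C:9]([CH:6]=[O:7])=[CH:2]\Br`, each with an aldehyde end. The varied group stands on an atom that loses a bond: C2 gives up its link to O7.

What should that group do to the barrier? From the structures one would expect the bromo member to have the lower barrier. The forecaster reasoned that the lone pairs of bromine should mix with the breaking bond and the forming pi system. It thought the tert-butyl group a weak electronic participant. The forecaster reasoned that a deeper reactant well would temper the benefit for the bromo member. It guessed a width for the gap between the two barriers.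

Unless something else is named, an energy here is an electronic energy at ωB97M-V/def2-TZVP on geometries from B3LYP-D3(BJ)/def2-SVP in the gas phase, and a barrier is counted from the reactant at its lowest located minimum. The blind forecast that the bromo member would have the lower barrier holds: the barrier in electronic energy above the reactant at its lowest located minimum at ωB97M-V/def2-TZVP//B3LYP-D3(BJ)/def2-SVP in the gas phase for the bromo member, 25.2 kcal/mol, is lower than that for the tert-butyl member, 28.6 kcal/mol. On the width of the separation, the blind forecast of 3.0 kcal/mol for the gap by which the bromo member would lie below the other, both barriers taken in electronic energy above the reactant at its lowest located minimum at ωB97M-V/def2-TZVP//B3LYP-D3(BJ)/def2-SVP in the gas phase, came out 0.4 kcal/mol too small, which counts as a hit. In the calculation, the barrier in electronic energy above the reactant at its lowest located minimum at ωB97M-V/def2-TZVP//B3LYP-D3(BJ)/def2-SVP in the gas phase of the bromo member lies 3.4 kcal/mol below that of the tert-butyl member.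

What does each member look like at its transition state? The charges are IAO charges and the bond orders are of Wiberg's kind, in the IAO basis, at B3LYP-D3(BJ)/def2-SVP. The transition state is central in both members. The group stands on C2, and the bond to ask about is O7-C2. The share of its change in bond order that O7-C2 has made at the transition state of the tert-butyl member, 50%, and that at the transition state of the bromo member, 47%, are about the same.

Where does the step end for each member? The two open chains keep the varied group on C2, now doubly bonded to C9. Here the calculation finds that the reaction energy in electronic energy between the separate, relaxed molecules of the two sides at ωB97M-V/def2-TZVP//B3LYP-D3(BJ)/def2-SVP in the gas phase for the bromo member, -25.9 kcal/mol, is lower than that for the tert-butyl member, -18.1 kcal/mol.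

What charge stands on the atoms of the breaking bond at the saddle point? C2 is the atom that carries the changed group, and its charge comes next. The charge on C2 at the transition state of the bromo member, -0.01 e, is more negative than that at the transition state of the tert-butyl member, 0.10 e. O7 stands at the other end of the breaking bond. For that atom, the charge on O7 at the transition state of the tert-butyl member, -0.45 e, is more negative than that at the transition state of the bromo member, -0.40 e.

Does the charge on O7 at the transition state go along with the barrier here?

In this pair the lower barrier in electronic energy above the reactant at its lowest located minimum at ωB97M-V/def2-TZVP//B3LYP-D3(BJ)/def2-SVP in the gas phase goes with the less negative charge on O7 at the transition state.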